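Let me lay this out. Both paths start from the same two molecules, `N#CC[N:8]=[N+:6]=[N-:7]` and `CC/[CH:3]=[CH:1]\C`. In the azide, N8 carries the cyanomethyl group, N6 is the middle of the chain and N7 is the bare end. In the alkene, C1 carries a methyl group and C3 carries an ethyl group. The two carbons of the double bond are different, and the two ends of the azide chain are different. That is the whole fork: each azide end needs a carbon, and there are two ways to pair them.

Path 1 pairs N8 with C1 and N7 with C3: `N#CC[N:8]=[N+:6]=[N-:7].CC/[CH:3]=[CH:1]\C>>CC[C@H:3]1[N:7]=[N:6][N:8](CC#N)[C@H:1]1C`. Its product is `CC[C@H:3]1[N:7]=[N:6][N:8](CC#N)[C@H:1]1C`. Path 2 pairs N8 with C3 and N7 with C1: `N#CC[N:8]=[N+:6]=[N-:7].CC/[CH:3]=[CH:1]\C>>CC[C@@H:3]1[N:8](CC#N)[N:6]=[N:7][C@@H:1]1C`. Its product is `CC[C@H:3]1[C@@H:1](C)[N:7]=[N:6][N:8]1CC#N`. I check what the drawings share. Each closes a ring of five atoms, made of N8, N6, N7, C1 and C3. In each, C1-C3 drops to a single bond and N8-N6 drops to a single bond. What differs is the neighbour of the substituted nitrogen. In path 1, N8 sits beside the methyl-bearing carbon. In path 2, N8 sits beside the ethyl-bearing carbon.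

I have four questions. How far apart are the two new bonds at each transition state? How high is each barrier? Does the pairing change the energy of the finished ring? Do the charges at the transition states differ?

I start with the distances, and I fix my terms for what comes. By bond order is meant the Wiberg bond order in the IAO basis, by charge the IAO charge, at B3LYP-D3(BJ)/def2-SVP. Path 1 reaches its transition state with N8-C1 and N7-C3 forming in the same step. Of these two bonds, N8-C1 at the transition state of path 1, 2.23 Å, is longer than N7-C3, 2.14 Å. Path 2 has the other pairing, N8-C3 and N7-C1. In this structure, N7-C1 at the transition state of path 2, 2.13 Å, is shorter than N8-C3, 2.23 Å. Where do the two saddle points sit on the way from the reactants to the ring? The transition state is early in both paths.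

Now the heights. Energies are given in electronic energy at ωB97M-V/def2-TZVP//B3LYP-D3(BJ)/def2-SVP in the gas phase, unless something else is named, and a barrier is counted from the separated molecules. The two paths begin at the same pair of molecules. I set them side by side: the barrier in electronic energy above the separated molecules at ωB97M-V/def2-TZVP//B3LYP-D3(BJ)/def2-SVP in the gas phase on path 2, 17.7 kcal/mol, and that on path 1, 17.8 kcal/mol, are about the same. As a gap, the barrier in electronic energy above the separated molecules at ωB97M-V/def2-TZVP//B3LYP-D3(BJ)/def2-SVP in the gas phase of path 1 and that of path 2 lie 0.1 kcal/mol apart, which counts as about the same. Can I name one path over the other? Path 2 and path 1 lie too close to name a winner.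

Next comes the other side of each path, the finished ring. The reaction energy in electronic energy between the separate, relaxed molecules of the two sides at ωB97M-V/def2-TZVP//B3LYP-D3(BJ)/def2-SVP in the gas phase on path 2, -36.3 kcal/mol, and that on path 1, -36.0 kcal/mol, are about the same.

That leaves the charges. What do the nitrogens carry at the saddle points? The two paths are about the same in the charge on N8 and the charge on N7, all at the transition state. The carbons are where the pairing differs. In path 1, C1 is the partner of N8 and C3 is the partner of N7. I read -0.08 e on C1 at the transition state of path 1 and -0.13 e on C3. In path 2, C3 is the partner of N8 and C1 is the partner of N7. I read -0.09 e on C3 at the transition state of path 2 and -0.13 e on C1.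

I take a second reading of the two barriers, and the barrier in electronic energy above the separated molecules at B3LYP-D3(BJ)/def2-SVP in the gas phase on path 2, 11.3 kcal/mol, and that on path 1, 11.4 kcal/mol, are about the same.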